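The starting molecule is an open chain in which two carbon-nitrogen double bonds stand side by side: an imine carbon that bears an ethyl group, joined to an amidine carbon that bears an amino group and an N-methyl imine nitrogen. In the product the ethyl group sits on that methylated nitrogen. The labelled reaction is `[H]/N=[C:3](/[C:7](N)=[N:4]/C)[CH2:8]C>>C[N:4]([C:7](N)=[C:3]=N)[CH2:8]C`. C8-N4 forms and C8-C3 breaks, and the reacting atoms make a ring of four atoms at the transition state.

In e, and in the order reactant end of the path, transition state, product end, the labelled atoms bear these IAO charges, at B3LYP-D3(BJ)/def2-SVP: C8 -0.26, -0.15, -0.13; C3 0.18, -0.14, 0.06; C7 0.23, 0.26, 0.09; N4 -0.37, -0.24, -0.21.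

C3 is the imine carbon that the ethyl group leaves, placed between its own imine nitrogen and the amidine carbon C7; C3 is more negative at the transition state than at either end of the path: by 0.32 e than at the reactant end, by 0.20 e than at the product end.

N4 is the nitrogen that carries the methyl group and is drawn with a double bond to C7. In the calculation, among the labelled atoms N4 has become more positive by 0.13 e on the way to the transition state, more than any other.

Once more in the order reactant end of the path, transition state, product end, the bonds that change have these Wiberg orders (IAO basis, at B3LYP-D3(BJ)/def2-SVP): C8-N4 0.01, 0.39, 1.00; C8-C3 1.00, 0.41, 0.00; C7-C3 0.98, 0.97, 1.66; C7-N4 1.69, 1.59, 1.05.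

C8 is the methylene carbon of the ethyl group, the atom that both the breaking bond and the forming bond share. For these two bonds, among the bonds that form or break the one furthest along at the transition state is C8-C3, which breaks, at 60% of its change in bond order; the one least far along is C8-N4, which forms, at 39%.

The transition state has a single imaginary frequency of 469i cm-1; of the stretching of the two forming and breaking bonds in that mode C8-N4 makes up the largest share, 75%.

The Wiberg orders of an atom's own changing bonds, summed at the reactant end of the path, then at the transition state, then at the product end: C3 (C8-C3 and C7-C3): 1.98, 1.38, 1.66, with its lowest value at the transition state; N4 (C8-N4 and C7-N4): 1.70, 1.98, 2.05, with a value at the transition state that is neither its lowest nor its highest by as much as 0.10.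

Lowest at the transition state, by 0.10 or more against both ends, in 95, neither lowest nor highest by that much in 5, highest in 0: that is how the sum of the orders of an atom's changing bonds stands in every 100 labelled atoms, in the steps computed for this set as this one was, that have two or more such bonds and are more negative at the transition state than at either end of the path; C3 is among the 95 with the lowest sum at the transition state.

For the passage of the ethyl group from C3 to N4 the calculation gives a barrier in electronic energy above the minimum at the reactant end of the path at ωB97M-V/def2-TZVP//B3LYP-D3(BJ)/def2-SVP in the gas phase that comes to 98.6 kcal/mol.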